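Bonds to make and break, straight off the drawing: `Clc1cccc([C:3]#[N+:6][O-:2])c1.C/[CH:5]=[CH:7]/C=O>>C[C@H:5]1[O:2][N:6]=[C:3](c2cccc(Cl)c2)[C@@H:7]1C=O`. As drawn, from left to right, this step is a 1,3-dipolar cycloaddition of a nitrile oxide to an alkene. New on the product side: C3-C7 and O2-C5. C3-N6 drops from a triple to a double bond, and C7-C5 drops to a single bond. Neither of these two is gone, and the drawing has no bond that is lost outright.

The left side holds two molecules. The nitrile oxide `[O-:2][N+:6]#[C:3]c1cccc(Cl)c1` has the chain C3, N6, O2, with a formal plus charge on N6 and a formal minus charge on O2. C3 carries a benzene ring, and that ring has a chlorine meta to C3. The partner `C/[CH:5]=[CH:7]/C=O` is crotonaldehyde, drawn trans about C5 and C7, its two alkene carbons. C5 carries a methyl group, C7 carries the aldehyde group, and each of the two has one hydrogen.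

The right side is one molecule, `C[C@H:5]1[O:2][N:6]=[C:3](c2cccc(Cl)c2)[C@@H:7]1C=O`, an isoxazoline. Its ring has five atoms, in the order O2, N6, C3, C7, C5, and N6 and O2 have no formal charge here. Note the orientation as drawn: O2 is attached to the methyl-bearing carbon C5, and C3 to the aldehyde-bearing carbon C7. C5 and C7 are both stereocentres in the product, and the chlorophenyl group stays on the ring carbon C3, now the carbon of the ring's carbon-nitrogen double bond.

The two levels differ in how the energy is computed, not in the structures: the geometries are those of B3LYP-D3(BJ)/def2-SVP; electronic energies in the gas phase are used throughout; a reaction energy is the difference between the separate, relaxed molecules of the two sides. For this step the calculation gives a reaction energy of -39.6 kcal/mol at B3LYP-D3(BJ)/def2-SVP and of -34.4 kcal/mol at B3LYP-D3(BJ)/def2-TZVP: the reaction energy shifts by +5.2 kcal/mol. For this class (1,539 counted steps), shifts run from +3.3 kcal/mol to +5.6 kcal/mol in eight cases of ten, with a median of +4.4 kcal/mol; this step, one of those counted, lies inside that span. For a further step of this class, the class's rule gives that step's reaction energy at B3LYP-D3(BJ)/def2-TZVP as the one at B3LYP-D3(BJ)/def2-SVP plus 4.4 kcal/mol, with a margin of 1.2 kcal/mol, that span's farthest reach from its median; the margin tells how well the one level can stand in for the other in this class, not how accurate either is. Applied to this step, the rule turns -39.6 kcal/mol into -35.2 kcal/mol (plus 4.4 kcal/mol); the calculation at B3LYP-D3(BJ)/def2-TZVP has -34.4 kcal/mol; the difference, 0.8 kcal/mol, is inside the margin. On the same geometries the more reliable ωB97M-V/def2-TZVP gives this step a reaction energy of -46.5 kcal/mol.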